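`C=C[C:8]#[N+:6][O-:1].C[C:3]1=[CH:9]CCC1=O`

What does swapping the methyl group on C3 for a methoxy group do to this cycloaddition?

Start with what the drawings show. The methyl partner is `C[C:3]1=[CH:9]CCC1=O`, the methoxy partner is `CO[C:3]1=[CH:9]CCC1=O`, and each meets the same nitrile oxide, `C=CC#[N+][O-]`. Each partner has a ring of five carbons, in which C3 is double-bonded to C9 and also bonded to the ketone carbon. With labels, the methyl reaction is `C=C[C:8]#[N+:6][O-:1].C[C:3]1=[CH:9]CCC1=O>>C=C[C:8]1=[N:6][O:1][C@H:9]2CCC(=O)[C@@:3]12C`. C8-C3 and O1-C9 are the two new bonds, and the reacting atoms C3, C8, N6, O1 and C9 form a ring of five atoms. The varied group sits directly on C3, an atom that gains a bond, and C9 is its neighbour.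

From these structures the forecaster reasoned that the methoxy oxygen would donate its lone pair across the double bond toward the carbonyl, but that direction is mistaken: both groups sit on C3, so the lone pair is pushed toward C9, not into the carbonyl. The forecaster argued that this donation would stabilise the reactant alkene and that the stabilisation would be largely given up once C3 turned tetrahedral. The forecaster thought a methyl group would donate only weakly and would leave the polarisation of the enone intact. The forecaster concluded that the lost stabilisation would be the main cause of a gap between the two members. It expected the methyl member to have the lower barrier, and it guessed a definite size for that gap.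

The level is ωB97M-V/def2-TZVP//B3LYP-D3(BJ)/def2-SVP in the gas phase and the energies are given in electronic energy, unless something else is named; a barrier is counted from the separated molecules. On the order of the two members, the blind forecast that the methyl member would have the lower barrier holds: the barrier in electronic energy above the separated molecules at ωB97M-V/def2-TZVP//B3LYP-D3(BJ)/def2-SVP in the gas phase for the methyl member, 12.3 kcal/mol, is lower than that for the methoxy member, 14.7 kcal/mol. The blind forecast of 2.0 kcal/mol for the gap by which the methyl member would lie below the other, both barriers taken in electronic energy above the separated molecules at ωB97M-V/def2-TZVP//B3LYP-D3(BJ)/def2-SVP in the gas phase, came out 0.4 kcal/mol too small, which counts as a hit. Stated from one member to the other, the barrier in electronic energy above the separated molecules at ωB97M-V/def2-TZVP//B3LYP-D3(BJ)/def2-SVP in the gas phase of the methoxy member lies 2.4 kcal/mol above that of the methyl member.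

The methoxy group stands on C3. The bond to ask about next is C8-C3. In the optimised structures, C8-C3 at the transition state of the methoxy member, 2.16 Å, is shorter than that bond at the transition state of the methyl member, 2.21 Å. O1-C9, the other new bond, joins C9, the neighbour of the substituted carbon. Bond orders are Wiberg bond orders in the IAO basis, at B3LYP-D3(BJ)/def2-SVP. The two members are about the same in the O1-C9 distance, the mean share of their change in bond order that the two forming bonds have made and the synchronicity, all at the transition state. For the position of the saddle point along the path, the transition state is early in both members.

The step ends at the products, `C=CC1=NO[C@H]2CCC(=O)[C@@]12C` and `C=CC1=NO[C@@H]2CCC(=O)[C@]12OC`. For these two, the reaction energy in electronic energy between the separate, relaxed molecules of the two sides at ωB97M-V/def2-TZVP//B3LYP-D3(BJ)/def2-SVP in the gas phase for the methoxy member, -43.1 kcal/mol, is higher than that for the methyl member, -45.2 kcal/mol.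

A final look at the barriers: the barrier in electronic energy above the separated molecules at B3LYP-D3(BJ)/def2-SVP in the gas phase for the methyl member, 7.8 kcal/mol, is lower than that for the methoxy member, 10.0 kcal/mol.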